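Both paths start from the same two molecules, and both end in a five-membered ring. One molecule is `C[C:2](C)=[S+:5][O-:1]`: C2 carries two methyl groups and is double-bonded to S5, S5 carries a formal plus charge, and O1 on S5 carries a formal minus charge. The other is `COC(OC)[C:8]#[CH:9]`: a triple bond between C8 and C9, with C9 bearing a hydrogen and C8 bearing a carbon with two methoxy groups.

Anyone drawing arrows sees the same job on both routes. The three atoms C2, S5 and O1 add across the triple bond, with S5 staying between C2 and O1. Two new bonds form, one to C2 and one to O1. C2-S5 drops to a single bond. The ring that results holds C2, S5, O1, C8 and C9, with a double bond left between C8 and C9.

The fork is a matter of which end of the triple bond meets which end of the three-atom unit. On the substituted carbon at carbon path, C2-C8 forms and O1-C9 forms: `C[C:2](C)=[S+:5][O-:1].COC(OC)[C:8]#[CH:9]>>COC(OC)[C:8]1=[CH:9][O:1][S:5][C:2]1(C)C`. This gives `COC(OC)[C:8]1=[CH:9][O:1][S:5][C:2]1(C)C`, where C8 and its side chain are bonded to C2 and the hydrogen-bearing C9 is bonded to O1. On the substituted carbon at oxygen path, C2-C9 forms and O1-C8 forms: `C[C:2](C)=[S+:5][O-:1].COC(OC)[C:8]#[CH:9]>>COC(OC)[C:8]1=[CH:9][C:2](C)(C)[S:5][O:1]1`. This gives `COC(OC)[C:8]1=[CH:9][C:2](C)(C)[S:5][O:1]1`, with C8 and its side chain on O1 and C9 on C2.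

Two isomers from one pair of starting materials is the sort of thing a synthetic chemist wants sorted out before planning anything. How high is each barrier? Does one path stand clear of the other? And what differs between the two transition states?

Two terms come up from here on: by bond order is meant the Wiberg bond order in the IAO basis, by charge the IAO charge, at B3LYP-D3(BJ)/def2-SVP. At each transition state the reacting atoms form a ring of five atoms, and the transition state is early in both paths.

Next, the height of each pass. Energies are given in electronic energy at ωB97M-V/def2-TZVP//B3LYP-D3(BJ)/def2-SVP in the gas phase, unless something else is named, and a barrier is counted from the separated molecules. In the calculation, the barrier in electronic energy above the separated molecules at ωB97M-V/def2-TZVP//B3LYP-D3(BJ)/def2-SVP in the gas phase on the substituted carbon at carbon path, 21.9 kcal/mol, and that on the substituted carbon at oxygen path, 22.8 kcal/mol, are about the same. The barrier in electronic energy above the separated molecules at ωB97M-V/def2-TZVP//B3LYP-D3(BJ)/def2-SVP in the gas phase of the substituted carbon at oxygen path and that of the substituted carbon at carbon path lie 0.9 kcal/mol apart, which counts as about the same. The substituted carbon at carbon path and the substituted carbon at oxygen path lie too close to name a winner.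

What does differ at the two transition states? Start with what the two share: the two paths are about the same in the mean share of their change in bond order that the two forming bonds have made and the charge on C2, all at the transition state. Now the balance between the two new bonds. How even is it? At the transition state of the substituted carbon at carbon path, O1-C9 and C2-C8 are about equally far along. Set beside the other path, the synchronicity at the transition state of the substituted carbon at oxygen path, 0.82, is smaller than that at the transition state of the substituted carbon at carbon path, 0.99.

O1 carries the formal minus charge in the starting molecule. What charge does it carry at each saddle point? The charge on O1 at the transition state of the substituted carbon at oxygen path, -0.72 e, is more negative than that at the transition state of the substituted carbon at carbon path, -0.68 e. Then the carbons of the triple bond. The optimised structure has C8 with a charge of -0.13 e at the transition state of the substituted carbon at carbon path beside C9 with a charge of -0.11 e. The partner saddle point has C9 with a charge of -0.25 e at the transition state of the substituted carbon at oxygen path beside C8 with a charge of 0.03 e.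

As for the two ring products, the reaction energy in electronic energy between the separate, relaxed molecules of the two sides at ωB97M-V/def2-TZVP//B3LYP-D3(BJ)/def2-SVP in the gas phase on the substituted carbon at carbon path, -50.4 kcal/mol, is higher than that on the substituted carbon at oxygen path, -51.6 kcal/mol. For a second reading of the barriers, the barrier in electronic energy above the separated molecules at B3LYP-D3(BJ)/def2-SVP in the gas phase on the substituted carbon at oxygen path, 12.9 kcal/mol, is higher than that on the substituted carbon at carbon path, 11.0 kcal/mol.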